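The step as drawn is `C/[CH:5]=[CH:6]/COC/[CH:4]=[C:7](\F)[CH:3]=[CH2:1]>>C[C@@H:5]1[CH2:1][CH:3]=[C:7](F)[C@@H:4]2COC[C@H:6]21`. Before any energy enters, what do the structures themselves say about the reacting atoms? C1 is a bare methylene end, joined to C3, and C3 is joined to C7. C7 carries the fluorine atom and is also joined to C4. C5 carries a methyl group. C4 and C6 each carry a methylene group, and one oxygen atom links those two methylene groups, so the chain between C4 and C6 holds three atoms.

What has to change? Two bonds form, C1-C5 and C4-C6. C3-C7 rises to a double bond. C1-C3 drops to a single bond, C7-C4 drops to a single bond, and C5-C6 drops to a single bond. The product as drawn has a six-membered carbon ring fused to a five-membered ring that holds the oxygen atom. The step drawn here, read from left to right, is an intramolecular Diels-Alder reaction.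

The drawing gives bonds and no energy, and a careful reader asks where any height comes from. The saddle point and the minima on both sides were optimised at B3LYP-D3(BJ)/def2-SVP, and the saddle point is trans. Each other level is a single point on those geometries. What height does the geometry's own level give? What does each other level give for this same saddle point? And by how much does each differ from the geometry's own level?

For all that comes, unless the sentence names something else, read every energy as electronic energy at B3LYP-D3(BJ)/def2-SVP in the gas phase and every barrier as measured from the reactant at its lowest located minimum. The calculation finds a barrier that comes to 25.9 kcal/mol above the reactant at its lowest located minimum, in electronic energy at B3LYP-D3(BJ)/def2-SVP in the gas phase. A single point on the same structures brings a barrier that comes to 32.4 kcal/mol above the reactant at its lowest located minimum, in electronic energy at B3LYP/def2-SVP//B3LYP-D3(BJ)/def2-SVP in the gas phase. Next stands a barrier that comes to 24.6 kcal/mol above the reactant at its lowest located minimum, in electronic energy at PBE0-D3(BJ)/def2-TZVP//B3LYP-D3(BJ)/def2-SVP in the gas phase. The remaining level yields a barrier that comes to 30.1 kcal/mol above the reactant at its lowest located minimum, in electronic energy at ωB97X-D/6-311+G(d,p)//B3LYP-D3(BJ)/def2-SVP in the gas phase.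

And what of the product, the other end of the path? Does the energy of the whole step also need its level named? The step carries a -32.0 kcal/mol reaction energy between the reactant and the product, each at its lowest located minimum, in electronic energy at B3LYP-D3(BJ)/def2-SVP in the gas phase. Beside it stands a -26.9 kcal/mol reaction energy between the reactant and the product, each at its lowest located minimum, in electronic energy at B3LYP/def2-SVP//B3LYP-D3(BJ)/def2-SVP in the gas phase. Then comes a -38.8 kcal/mol reaction energy between the reactant and the product, each at its lowest located minimum, in electronic energy at PBE0-D3(BJ)/def2-TZVP//B3LYP-D3(BJ)/def2-SVP in the gas phase. The remaining entry is a -37.0 kcal/mol reaction energy between the reactant and the product, each at its lowest located minimum, in electronic energy at ωB97X-D/6-311+G(d,p)//B3LYP-D3(BJ)/def2-SVP in the gas phase.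

Back to the saddle point, then: what separates each barrier from the one at the level of the geometry, and in which direction? Going from B3LYP-D3(BJ)/def2-SVP to B3LYP/def2-SVP//B3LYP-D3(BJ)/def2-SVP, in electronic energy in the gas phase, raises the barrier, counted from the reactant at its lowest located minimum, by 6.5 kcal/mol. For the next level, going from B3LYP-D3(BJ)/def2-SVP to PBE0-D3(BJ)/def2-TZVP//B3LYP-D3(BJ)/def2-SVP, in electronic energy in the gas phase, lowers the barrier, counted from the reactant at its lowest located minimum, by 1.3 kcal/mol. Finally, going from B3LYP-D3(BJ)/def2-SVP to ωB97X-D/6-311+G(d,p)//B3LYP-D3(BJ)/def2-SVP, in electronic energy in the gas phase, raises the barrier, counted from the reactant at its lowest located minimum, by 4.2 kcal/mol.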